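`COC[C:2]1=[CH:7][C:9](=O)[C@H:3]1[Si](C)(C)C>>COC/[C:2]([CH:7]=[C:9]=O)=[CH:3]/[Si](C)(C)C`

`C[Si](C)(C)[C@H:3]1[C:9](=O)[CH:7]=[C:2]1c1ccoc1>>C[Si](C)(C)/[CH:3]=[C:2](/c1ccoc1)[CH:7]=[C:9]=O`

The pair shown is made of two reactions of a single class: from left to right as drawn, an electrocyclic ring opening of a cyclobutenone to a vinylketene each time.

The single change between the two structures is the group on C2: methoxymethyl in the methoxymethyl member, 3-furyl in the 3-furyl member. On the left-hand side of each reaction stands a cyclobutenone, a four-membered carbon ring with one carbonyl group and one ring double bond. Its ring atoms are C2, C7, C9 and C3: C9 is the carbonyl carbon, C7-C2 is the double bond, and C3 bears a hydrogen and the trimethylsilyl group. On the right-hand side of each reaction stands the open-chain vinylketene, and the ring is gone. The C9-C3 bond breaks. C2-C3 rises to a double bond, C9-C7 rises to a double bond, and C7-C2 drops to a single bond. C7 and C9 now form the ketene unit with the oxygen on C9. On both sides of both reactions the varied group sits directly on C2, an atom whose bonds change, and C2 is next to C3 and C7. The methoxymethyl member's group is attached through its methylene carbon, the 3-furyl member's through a carbon of the furan ring. C2 is a ring atom on the left-hand side and a chain atom on the right-hand side.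

Neither kind of energy has structures of its own: structures and harmonic frequencies are those of B3LYP-D3(BJ)/def2-SVP; both reaction energies are defined alike: the difference between the reactant and the product, each at its lowest located minimum, with the left-hand side subtracted; neither the level nor the medium changes: each number is a reaction energy at B3LYP-D3(BJ)/def2-SVP in the gas phase; which member has the lower, that is the more negative, reaction energy is said only for differences above 1.0 kcal/mol; in the free energies the temperature is 298.15 K and each molecule is an ideal gas at 1 atm.

The methoxymethyl member's reaction energy in electronic energy amounts to -3.9 kcal/mol, the 3-furyl member's to 2.7 kcal/mol: a difference of 6.6 kcal/mol, and the methoxymethyl member lies lower.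

In free energy the reaction energy of the methoxymethyl member is -5.9 kcal/mol and that of the 3-furyl member 0.7 kcal/mol; the difference comes to 6.6 kcal/mol, and the lower value belongs to the methoxymethyl member.

Run the 3-furyl member's reaction forwards and the methoxymethyl member's backwards, on paper: the energy of that exchange is the 3-furyl member's reaction energy less the methoxymethyl member's.

The methoxymethyl member's reaction energy shifts by -2.0 kcal/mol between electronic energy and free energy; the 3-furyl member's shifts by -2.0 kcal/mol; the difference is +6.6 kcal/mol both times: unchanged to the tenth.

For this class the count runs over 275 pairs, which draw on 256 reactions: the median shift of a reaction energy is 2.0 kcal/mol in size, the median change of a difference 0.5 kcal/mol; eight in ten differences change by 1.0 kcal/mol or less; for the 198 pairs that can be ranked in electronic energy, the ranking in free energy is the same in 188, reversed in none and too close to call in 10; this pair was itself counted.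

If a further pair from the class is to be judged, no correction is applied: the difference in electronic energy is taken over in free energy, and eight times out of ten that misses by 1.0 kcal/mol or less; of the 198 ranked pairs the ranking survives in 188; for a single reaction energy the median shift is 2.0 kcal/mol, two times the difference's 0.5 kcal/mol or more; agreement between the two settings is counted; the accuracy of the harmonic treatment is a separate matter.

In this pair the difference is the same to the tenth at both settings, within the rule's 1.0 kcal/mol; and the methoxymethyl member keeps the lower reaction energy from electronic energy to free energy.

How often such an estimate holds was counted on some computed cases of the class; for further cases it may hold less often.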